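To get across `Clc1cc[n:1]cc1.CC(C)[C:7](=[O:3])[O:2][OH:4]>>Clc1cc[n+:1]([O-:4])cc1.CC(C)[C:7]([OH:3])=[O:2]`, N1-O4 and H4-O3 have to be made, and O4-H4 and O4-O2 have to be broken. As drawn, from left to right, this step is an oxidation of a pyridine at nitrogen to its N-oxide by a peracid.

Look at the atoms on the left of the drawing. N1 is the ring nitrogen of the chloropyridine, with no oxygen on it yet. O4 is the end oxygen of the peroxide chain and carries H4. O2 is the oxygen between O4 and C7, and O3 is the carbonyl oxygen on C7. Now the right side. O4 is bonded to N1, with a formal plus charge on N1 and a formal minus charge on O4. The former H4 now stands on O3. The carbon end of the peracid changes as well: C7-O3 drops to a single bond, and O2-C7 rises to a double bond. So one oxygen atom has passed to the ring nitrogen, and the carboxylic acid is what remains of the peracid.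

How high is the saddle point between these two sides? And how far does that number differ from one level of theory to the next? The saddle point and the minima on both sides were optimised at B3LYP-D3(BJ)/def2-SVP, and every other level below is a single point on those geometries. Unless something else is named, barriers are counted from the separated molecules and given in electronic energy, in the gas phase, at B3LYP-D3(BJ)/def2-SVP.

Begin with a swap of functional on the same basis set: with B3LYP-D3(BJ)/def2-SVP as the reference, PBE0-D3(BJ)/def2-SVP//B3LYP-D3(BJ)/def2-SVP gives a barrier, counted from the separated molecules, that is 3.4 kcal/mol higher, in electronic energy in the gas phase. Now keep that functional and swap the basis set: with B3LYP-D3(BJ)/def2-SVP as the reference, PBE0-D3(BJ)/def2-TZVP//B3LYP-D3(BJ)/def2-SVP gives a barrier, counted from the separated molecules, that is 5.4 kcal/mol higher, in electronic energy in the gas phase. The remaining level brings a different functional and a different basis set at once: with B3LYP-D3(BJ)/def2-SVP as the reference, ωB97X-D/6-311+G(d,p)//B3LYP-D3(BJ)/def2-SVP gives a barrier, counted from the separated molecules, that is 7.8 kcal/mol higher, in electronic energy in the gas phase.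

Now the barriers themselves, in that order. The geometry's own level gives a barrier of 13.6 kcal/mol in electronic energy above the separated molecules at B3LYP-D3(BJ)/def2-SVP in the gas phase. The swap of functional leads to a barrier of 17.0 kcal/mol in electronic energy above the separated molecules at PBE0-D3(BJ)/def2-SVP//B3LYP-D3(BJ)/def2-SVP in the gas phase. The swap of basis set brings a barrier of 19.0 kcal/mol in electronic energy above the separated molecules at PBE0-D3(BJ)/def2-TZVP//B3LYP-D3(BJ)/def2-SVP in the gas phase. The remaining level comes out with a barrier of 21.4 kcal/mol in electronic energy above the separated molecules at ωB97X-D/6-311+G(d,p)//B3LYP-D3(BJ)/def2-SVP in the gas phase.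

The step as a whole is a separate question, and each level has its own number for it. The geometry's own level gives a -24.2 kcal/mol reaction energy in electronic energy between the separate, relaxed molecules of the two sides at B3LYP-D3(BJ)/def2-SVP in the gas phase. Next in line comes a -26.1 kcal/mol reaction energy in electronic energy between the separate, relaxed molecules of the two sides at PBE0-D3(BJ)/def2-SVP//B3LYP-D3(BJ)/def2-SVP in the gas phase. The swap of basis set brings a -24.2 kcal/mol reaction energy in electronic energy between the separate, relaxed molecules of the two sides at PBE0-D3(BJ)/def2-TZVP//B3LYP-D3(BJ)/def2-SVP in the gas phase. The remaining level closes the row with a -23.9 kcal/mol reaction energy in electronic energy between the separate, relaxed molecules of the two sides at ωB97X-D/6-311+G(d,p)//B3LYP-D3(BJ)/def2-SVP in the gas phase.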